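Notes to myself on this pair of paths. Read the drawn structures before anything else. The four-carbon partner is `[CH2:9]=[CH:1][CH:4]=[CH2:2]`: C9 and C2 are bare methylene ends, C1 and C4 each carry one hydrogen, and the chain has no substituent. The other partner is `CN(C)C(=O)C[CH:7]=[O:8]`. Its aldehyde carbon C7 holds one hydrogen, the doubly bound oxygen O8 and a methylene, and that methylene carries the dimethylamide group. So the one group beside a reacting atom is this side chain on C7, and O8 has nothing on it but C7.

The whole change as drawn is `[CH2:9]=[CH:1][CH:4]=[CH2:2].CN(C)C(=O)C[CH:7]=[O:8]>>CN(C)C(=O)C[C@@H:7]1[CH2:9][CH:1]=[CH:4][CH2:2][O:8]1`. C9-C7 forms and C2-O8 forms, so two new bonds close a ring. The product is `CN(C)C(=O)C[C@@H:7]1[CH2:9][CH:1]=[CH:4][CH2:2][O:8]1`. Walking round its ring gives O8, C7, C9, C1, C4, C2, which makes six ring atoms, one of them oxygen. In that ring C1-C4 rises to a double bond, C9-C1 and C4-C2 each drop to a single bond, and C7-O8 drops to a single bond as well. The side chain stays on C7.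

Where is the fork, then? Both paths make the same two bonds and arrive at the same drawn product. They go by two names, endo and exo, and in each the reacting atoms form a ring of six atoms at the transition state.

What could separate them? The forecaster reasoned that the saturated methylene would cut the amide off from the carbonyl. It thought that only weak effects would remain between the two paths. The forecaster pictured a penalty on the endo path from contact between the side chain and the diene. It expected that attraction from the same polarizable amide would roughly pay that penalty back. It thought that the exo arrangement would have neither the contact nor the attraction. The forecaster expected that the exo barrier would be marginally lower and that the gap would be small enough to call a tie.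

Time for energies: here the level is ωB97M-V/def2-TZVP//B3LYP-D3(BJ)/def2-SVP in the gas phase, energies are told in electronic energy and a barrier is measured from the separated molecules, save where something else is named.

The blind forecast that the two barriers would come out about the same does not hold: the barrier in electronic energy above the separated molecules at ωB97M-V/def2-TZVP//B3LYP-D3(BJ)/def2-SVP in the gas phase on the endo path, 25.0 kcal/mol, is higher than that on the exo path, 23.7 kcal/mol.

On the width of the gap, the blind forecast of 0.6 kcal/mol for the gap between the two barriers in electronic energy above the separated molecules at ωB97M-V/def2-TZVP//B3LYP-D3(BJ)/def2-SVP in the gas phase came out 0.7 kcal/mol too small.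

Putting the two paths on the common zero, the barrier in electronic energy above the separated molecules at ωB97M-V/def2-TZVP//B3LYP-D3(BJ)/def2-SVP in the gas phase of the exo path lies 1.3 kcal/mol below that of the endo path.

For this pair, the exo path is favoured over the endo path, of the paths computed.

On to the transition states, with C9-C7 and C2-O8 as the bonds to watch and C7, O8, C9 and C2 as the atoms to watch. For the bookkeeping, the charges are IAO charges and the bond orders are of Wiberg's kind, in the IAO basis, at B3LYP-D3(BJ)/def2-SVP.

Looking at where each saddle point sits along its path, the transition state is central in both paths.

Now the two structures next to each other, bond by bond and atom by atom: the two paths are about the same in the mean share of their change in bond order that the two forming bonds have made, the charge on C9, the charge on C2, the charge on C7, the charge on O8 and the synchronicity, all at the transition state.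

The two ends of the paths deserve a look too, both paths having the same drawn product: the reaction energy in electronic energy between the separate, relaxed molecules of the two sides at ωB97M-V/def2-TZVP//B3LYP-D3(BJ)/def2-SVP in the gas phase on the endo path, -28.2 kcal/mol, and that on the exo path, -28.3 kcal/mol, are about the same.

One last check on the two barriers: the barrier in electronic energy above the separated molecules at B3LYP-D3(BJ)/def2-SVP in the gas phase on the exo path, 17.2 kcal/mol, is lower than that on the endo path, 19.7 kcal/mol.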